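The groups at the reacting atoms can be read from the drawing, `C/[CH:7]=[CH:3]\[NH2:5].[H]/[N:2]=[CH:4]/OC>>[H]/[N:5]=[CH:3]/[CH:7](C)[CH:4](OC)[NH2:2]`: a methyl group on C7, the nitrogen N5 on C3, and a methoxy group on C4. A class here gathers steps in which the same bonds change; in this step a carbon-carbon bond forms, a hydrogen-nitrogen bond forms, a hydrogen-nitrogen bond breaks, a carbon-nitrogen single bond becomes a double bond, a carbon-carbon double bond becomes a single bond and a carbon-nitrogen double bond becomes a single bond; its fellow members are steps that start from two molecules, from a public data set, recomputed here. Of a structure only the changing bonds, and which of them have an atom in common, decide on membership; 10 non-hydrogen atoms is the largest member's size. In `C/[CH:7]=[CH:3]\[NH2:5]` the C3-C7 double bond joins two carbons that each bear one hydrogen, and N5 carries two hydrogens, one of them H5. In `[H]/[N:2]=[CH:4]/OC` the double bond runs between C4 and N2; C4 also bears one hydrogen, and N2 bears one hydrogen. Between the two molecules, C4-C7 forms, linking an alkene carbon of one to the carbon of the other's carbon-nitrogen double bond. In the same step N5-H5 breaks and N2-H5 forms, which carries H5 from one nitrogen to the other. C3-C7 drops to a single bond, N5-C3 rises to a double bond, and C4-N2 drops to a single bond. At the saddle point the reacting atoms form a ring of six atoms. In the product, `[H]/[N:5]=[CH:3]/[CH:7](C)[CH:4]([NH2:2])OC`, C4 now bears an amino group made of N2 with two hydrogens, C7 bears C4 as a new neighbour, and N5 bears one hydrogen. Geometries from B3LYP-D3(BJ)/def2-SVP; on them electronic energies in the gas phase, barriers from the separated molecules. 27.2 kcal/mol at B3LYP/def2-SVP, 19.8 kcal/mol at B3LYP-D3(BJ)/def2-SVP: this step's barrier moves by -7.4 kcal/mol between the two. Of its class 34 steps are computed alike: for them that move has a median of -7.0 kcal/mol, and eight of ten lie between -7.8 kcal/mol and -5.3 kcal/mol: this step lies inside that span. With the median of the class added, the barrier at B3LYP/def2-SVP met the one at B3LYP-D3(BJ)/def2-SVP within 1.7 kcal/mol in eight of ten or more of the counted steps; the same sum and allowance serve for a next step computed alike. Left as it stands, this step's 27.2 kcal/mol at B3LYP/def2-SVP lies 7.4 kcal/mol from its barrier at B3LYP-D3(BJ)/def2-SVP; the sum with the median, 20.2 kcal/mol, is 0.4 kcal/mol off, within the allowance. The 34 steps counted include this step.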